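Two bonds have to be made in `CC(=O)[C:9](C)=[N+:6]=[N-:1].N#C[C:8]#[CH:2]>>CC(=O)[C@@:9]1(C)[N:6]=[N:1][CH:2]=[C:8]1C#N`: C9-C8 and N1-C2. No bond breaks outright; every atom of the two reactants stays in the product, and the remaining changes are changes of bond order at the atoms that join. C9-N6 drops to a single bond, and C8-C2 drops to a double bond. N6-N1 is drawn as a double bond on both sides of the arrow. The diazo compound `CC(=O)[C:9](C)=[N+:6]=[N-:1]` brings a chain of three atoms: C9 carries a methyl group and an acetyl group and is doubly bonded to N6, which bears a formal positive charge, and N1 at the end of the chain bears a formal negative charge. The alkyne `[CH:2]#[C:8]C#N` brings two carbons joined by a triple bond: C2 carries the one hydrogen, and C8 carries the cyano group. The two ends of the chain, C9 and N1, are the atoms that take up the two alkyne carbons. The labels fix the pairing: C9 bonds to the cyano-bearing C8, and N1 bonds to the hydrogen-bearing C2. The product `CC(=O)[C@@:9]1(C)[N:6]=[N:1][CH:2]=[C:8]1C#N` is a five-membered ring of C9, N6, N1, C2 and C8, with no formal charge left on any atom. In this ring C9 is a saturated carbon with four different neighbours, the methyl group, the acetyl group, N6 and C8, so it is a stereocentre. N6 and N1 stand doubly bonded in the ring, and C2 and C8 carry its carbon-carbon double bond, with the cyano group still on C8 and the hydrogen still on C2. At the saddle point of this step the reacting atoms form a ring of five atoms, and the carbonyl of the acetyl group is s-cis to the reacting C9-N6 double bond.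

No structure was relaxed in a solvent: each number there rests on single points at the gas-phase geometries and is set against the gas phase; energies are electronic, at B3LYP-D3(BJ)/def2-SVP, the barrier counted from the complex of the two partners; 0.5 kcal/mol or less counts as about the same. The calculation gives this step a barrier of 17.9 kcal/mol in the gas phase. Acetonitrile lowers the barrier by 0.2 kcal/mol in the conductor-like model and lowers it by 0.8 kcal/mol in SMD: the first counts as about the same as in the gas phase. Toluene lowers the barrier by 0.1 kcal/mol in the conductor-like model and lowers it by 0.3 kcal/mol in SMD: both count as about the same as in the gas phase. In the conductor-like model the barrier comes out about the same in acetonitrile and in toluene: 0.1 kcal/mol apart. The charges are IAO charges. The labelled atoms are C9, N6 and N1 of the diazo unit and C8 and C2 of the alkyne: C9-C8 and N1-C2 form between them, C9-N6 drops to a single bond, C8-C2 drops to a double bond, and N6-N1 is drawn double on both sides. The labelled atoms bear 0.17 e less charge, whatever its sign, at the transition state than at the reactant end of the path. Take 100 steps computed alike whose labelled atoms bear over 0.10 e less charge, signs aside, at the transition state: acetonitrile in the conductor-like model lowers the barrier in 31 of them, leaves it about the same in 36 and raises it in 33; this step is among the 36 with about the same barrier; in SMD acetonitrile lowers this step's barrier.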